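The forecaster could see the structures, the bonds that change, the level, the medium and what was asked, but it could see no number of the calculation. For these notes I start from the same place: the drawing, read forward.

The step as drawn, with labels on the reacting atoms: `CC[C:8]#[N+:1][CH2-:5].C[C:7](C)=[CH:2]C(F)F>>CC[C:8]1=[N:1][CH2:5][C@H:2](C(F)F)[C:7]1(C)C`. The step drawn here, read from left to right, is a 1,3-dipolar cycloaddition of a nitrile ylide to an alkene. Partner A is `[CH2-:5][N+:1]#[C:8]CC`, which bears N1, C5 and C8, and partner B is `C[C:7](C)=[CH:2]C(F)F`, which bears C2 and C7. In partner A, N1 is bonded to both C5 and C8. In partner B, C2 and C7 are joined by the double bond. C2 carries the difluoromethyl group, C7 carries two methyl groups, and C8 carries the ethyl group. Two bonds form, C8-C7 and C5-C2. The product as drawn holds a five-membered ring with a carbon-nitrogen double bond in it.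

From these structures the forecaster reasoned toward the saddle point. It reasoned that C5 would be the strongly nucleophilic end of the dipole and C8 its electrophilic end, which is probably mistaken, as the nucleophilic end of such a nitrile ylide is usually the nitrile carbon, here C8. The forecaster argued that the difluoromethyl group would make C2 the more electrophilic alkene carbon, probably also a mistake, since such a group tends to make the far carbon, C7, the more electrophilic one. It thought that the two methyl groups would leave C7 more electron-rich and harder to reach, and was probably mistaken on the first count, since they push pi density toward C2. So, on the forecaster's premises, C5 should engage C2 first, and that bond should be considerably shorter at the transition state. The C8-C7 bond was expected to stay longer, since it would form later and would have to pass the two methyl groups. The forecaster expected a large energy release from forming two sigma bonds out of a dipole. That release should place the transition state early, with long forming bonds. For the height, the forecaster reasoned that a high-energy dipole with a small gap to alkenes should have a low intrinsic barrier. It expected the substituents on C7 and C2 to push that barrier up a bit, while the step would stay facile.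

Now the geometry of the saddle point. The optimised structure has C5-C2 at 2.55 Å at the transition state. The forecast of 2.25 Å for C5-C2 proved 0.30 Å too short. On the other forming bond, the calculation finds C8-C7 at 2.40 Å. The forecast of 2.70 Å for C8-C7 proved 0.30 Å too long. Set side by side, C5-C2 at the transition state, 2.55 Å, is longer than C8-C7, 2.40 Å. For scale, the path ends with C8-C7 at 1.54 Å at the product end of the path and C5-C2 at 1.55 Å.

Distances are one measure, and bonding is another. For the bonding, bond orders are Wiberg bond orders in the IAO basis and charges are IAO charges, at B3LYP-D3(BJ)/def2-SVP. How far have the forming bonds come at the saddle point? The structure carries a C8-C7 bond order of 0.23 at the transition state and a C5-C2 bond order of 0.20. C8-C7 has covered 24% of the way to its product bond order, and C5-C2 has covered 21% of the way to its product bond order. On average the two forming bonds stand at 22% of their change in bond order. The blind forecast that the transition state would be early holds: this is an early transition state. C8-C7 and C5-C2 are about equally far along at the transition state, with a synchronicity of 0.94 at the transition state. The path has a single stage, and along the path C8-C7 and C5-C2 change together.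

The bonds already present in the partners come next. C7-C2 drops to a single bond in the product, and C8-N1 drops from a triple to a double bond. The saddle point shows a C7-C2 bond order of 1.61 at the transition state and a C5-N1 bond order of 1.47.

Then the electrons. Across the two partners, partner A has given up 0.14 e of charge at the transition state, and partner B has taken up 0.14 e of charge at the transition state. On the frontier orbitals, the gap from the HOMO of partner A to the LUMO of partner B at B3LYP-D3(BJ)/def2-SVP, 5.0 eV, is smaller than the gap from the HOMO of partner B to the LUMO of partner A at B3LYP-D3(BJ)/def2-SVP, 7.2 eV.

Last comes the energy. Unless something else is named, barriers are counted from the complex of the two partners and given in electronic energy, in the gas phase, at ωB97X-D/def2-TZVP//B3LYP-D3(BJ)/def2-SVP. The whole step comes with a reaction energy of -69.1 kcal/mol between the minima at the two ends of the path, in electronic energy at ωB97X-D/def2-TZVP//B3LYP-D3(BJ)/def2-SVP in the gas phase. For the climb, one set of structures, the saddle point and the minima on both sides as optimised at B3LYP-D3(BJ)/def2-SVP, gives a barrier in electronic energy above the complex of the two partners in the gas phase of 10.1 kcal/mol at B3LYP-D3(BJ)/def2-SVP, 10.3 kcal/mol at B3LYP-D3(BJ)/def2-TZVP, 11.1 kcal/mol at ωB97M-V/def2-TZVP, 11.4 kcal/mol at ωB97X-D/6-311+G(d,p) and 12.4 kcal/mol at ωB97X-D/def2-TZVP. The blind forecast of 10.0 kcal/mol for the barrier in electronic energy above the complex of the two partners at ωB97X-D/def2-TZVP//B3LYP-D3(BJ)/def2-SVP in the gas phase proved 2.4 kcal/mol too low.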